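How can `CN=[N+]=[N-]` and `C#CCc1cccnc1` end up in two different rings, and how do the two ways compare?

Good question, and the atoms are the place to start. Both paths begin with the same two molecules, here with labels on the reacting atoms: `C[N:4]=[N+:2]=[N-:3]` and `c1cncc(C[C:6]#[CH:8])c1`. In the azide, N4 carries the methyl group, N2 stands in the middle and N3 is the terminal nitrogen. In the alkyne, C8 is the terminal carbon with its hydrogen, and C6 is the substituted carbon, joined through a methylene link to the pyridine ring. Each path ties the two ends of the azide to the two alkyne carbons, and the paths differ only in which end meets which carbon.

One path goes by the name substituted carbon at terminal nitrogen: `C[N:4]=[N+:2]=[N-:3].c1cncc(C[C:6]#[CH:8])c1>>C[n:4]1[n:2][n:3][c:6](Cc2cccnc2)[cH:8]1`. There N4-C8 and N3-C6 form, and the product is `Cn1cc(Cc2cccnc2)nn1`. The other goes by the name substituted carbon at substituted nitrogen: `C[N:4]=[N+:2]=[N-:3].c1cncc(C[C:6]#[CH:8])c1>>C[n:4]1[n:2][n:3][cH:8][c:6]1Cc1cccnc1`. There N4-C6 and N3-C8 form, and the product is `C[n:4]1[n:2][n:3][cH:8][c:6]1Cc1cccnc1`. The methyl group stays on N4 in both. C6, which bears the methylene link, is bonded to N3 in the one product and to N4 in the other.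

One note on terms for all that comes: the bond orders are of Wiberg's kind, in the IAO basis and the charges are IAO charges, at B3LYP-D3(BJ)/def2-SVP. Three questions are open now. How far have the new bonds come at each transition state? How high is each barrier? What sets the two transition states apart?

Take the ring of five reacting atoms that forms on the way. The optimised saddle point of one path has N4-C8 at 2.18 Å and N3-C6 at 2.20 Å at the transition state of the substituted carbon at terminal nitrogen path. On the other path, N3-C8 at the transition state of the substituted carbon at substituted nitrogen path, 2.11 Å, is shorter than N4-C6, 2.23 Å.

Those are the geometries. For the energies, unless something else is named, barriers are counted from the separated molecules and given in electronic energy, in the gas phase, at ωB97M-V/def2-TZVP//B3LYP-D3(BJ)/def2-SVP. On that footing, going from the substituted carbon at substituted nitrogen path to the substituted carbon at terminal nitrogen path raises the barrier in electronic energy above the separated molecules at ωB97M-V/def2-TZVP//B3LYP-D3(BJ)/def2-SVP in the gas phase by 1.7 kcal/mol, from 18.1 kcal/mol to 19.8 kcal/mol. The substituted carbon at substituted nitrogen path is favoured over the substituted carbon at terminal nitrogen path, of the paths computed. And the two products? The reaction energy in electronic energy between the separate, relaxed molecules of the two sides at ωB97M-V/def2-TZVP//B3LYP-D3(BJ)/def2-SVP in the gas phase on the substituted carbon at substituted nitrogen path, -76.6 kcal/mol, and that on the substituted carbon at terminal nitrogen path, -76.4 kcal/mol, are about the same.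

Now to what sets the transition states apart, one question at a time. Where do they lie along their paths? The transition state is early in both paths. How far has each pair of new bonds come? N4-C8 and N3-C6 are about equally far along at the transition state of the substituted carbon at terminal nitrogen path, and at the transition state of the substituted carbon at substituted nitrogen path, N3-C8 and N4-C6 are about equally far along. What charge does the terminal nitrogen carry? The charge on N3 at the transition state of the substituted carbon at substituted nitrogen path, -0.17 e, and that at the transition state of the substituted carbon at terminal nitrogen path, -0.18 e, are about the same. The alkyne carbons come next, and they carry -0.23 e on C8 at the transition state of the substituted carbon at substituted nitrogen path and 0.00 e on C6. On the other path they carry -0.21 e on C8 at the transition state of the substituted carbon at terminal nitrogen path and -0.04 e on C6.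

A last look at the two barriers: the barrier in electronic energy above the separated molecules at B3LYP-D3(BJ)/def2-SVP in the gas phase on the substituted carbon at substituted nitrogen path, 12.0 kcal/mol, is lower than that on the substituted carbon at terminal nitrogen path, 14.3 kcal/mol.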